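Before any number, what do the drawn structures themselves show? The step as drawn is `C/[C:10](=[CH:2]/[CH-:1][N+:4](c1ccco1)=[CH2:9])[CH3:6]>>C[C:10](/[CH:2]=[CH:1]\[N:4](c1ccco1)[CH3:9])=[CH2:6]`. N4 carries the furan ring and is double-bonded to C9, the methylene end, and it bears the formal positive charge. C1 next to it bears the formal negative charge and is joined to C2, which is double-bonded to C10. C10 carries two methyl groups; C6 is the carbon of one of them, and H6 sits on C6. As drawn, from left to right, this step is a [1,6] shift of hydrogen from a methyl group, cis to the dipole on the far carbon of the vinyl group, to the methylene end of a vinyl azomethine ylide, giving an N-methyl-1-aminodiene.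

What has to change? One bond forms, H6-C9, and one breaks, H6-C6. Along the chain, C6-C10 and C2-C1 each rise to a double bond, while C10-C2 and N4-C9 each drop to a single bond.

How long are the two bonds to H6 on the way? The migrating hydrogen begins with H6-C6 at 1.12 Å at the reactant end of the path, and the finished methyl group on N4 has H6-C9 at 1.10 Å at the product end of the path. The optimised saddle point has H6-C9 at 1.60 Å and H6-C6 at 1.23 Å at the transition state.

Lengths alone leave open how far each bond has come, and that question needs a scale: the charges are IAO charges and the bond orders are of Wiberg's kind, in the IAO basis, at B3LYP-D3(BJ)/def2-SVP. H6-C9 has made 25% of its change in bond order at the transition state, and H6-C6 has made 26% of its change in bond order. H6-C6 and H6-C9 are about equally far along at the transition state. What of the chain? The saddle point carries a bond order of 1.40 for C2-C1 at the transition state and a bond order of 1.47 for C10-C2.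

Does H6 travel with a changed charge? The calculation assigns a charge of 0.13 e on H6 at the reactant end of the path and a charge of 0.14 e on H6 at the transition state.

Where between reactant and product does this structure lie? The saddle point is early, and the path runs in one stage.

Only now comes the question of height, and a convention has to be fixed for it: the level is PBE0-D3(BJ)/def2-TZVP//B3LYP-D3(BJ)/def2-SVP in the gas phase, the energies are given in electronic energy with zero-point energy and a barrier is counted from the reactant at its lowest located minimum, unless something else is named. How much does the answer depend on the method? The barrier in electronic energy with zero-point energy above the reactant at its lowest located minimum in the gas phase, always with the saddle point and the minima on both sides as optimised at B3LYP-D3(BJ)/def2-SVP, comes to 2.9 kcal/mol at B3LYP-D3(BJ)/def2-SVP, 4.9 kcal/mol at B3LYP-D3(BJ)/def2-TZVP, 4.8 kcal/mol at ωB97M-V/def2-TZVP, 3.7 kcal/mol at ωB97X-D/6-311+G(d,p) and 3.2 kcal/mol at PBE0-D3(BJ)/def2-TZVP. Does a continuum medium change the picture? The barrier, counted from the reactant at its lowest located minimum, moves by 0.6 kcal/mol on the way from the gas phase into the SMD (solvation model based on density) continuum model of acetonitrile, at B3LYP-D3(BJ)/def2-SVP, in electronic energy: the two values count as about the same.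

Where does the step end? The calculation arrives at a reaction energy of -24.5 kcal/mol between the reactant and the product, each at its lowest located minimum, in electronic energy with zero-point energy at PBE0-D3(BJ)/def2-TZVP//B3LYP-D3(BJ)/def2-SVP in the gas phase.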